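`O=C(CCO)[CH2:9][OH:5]`

Take the ring of four reacting atoms at the saddle point of this step: C9, H9, H5 and O5, closed in that order. The reaction as drawn carries these labels: `O=C(CCO)[CH2:9][OH:5]>>[H][H].O=C(CCO)[CH:9]=[O:5]`. A hydrogen-hydrogen bond forms, a carbon-hydrogen bond breaks, a hydrogen-oxygen bond breaks and a carbon-oxygen single bond becomes a double bond: this step and the other members of its class, steps that start from one molecule, taken from two public data sets and computed anew, share this pattern of bonds. Membership goes by the changing bonds and by which of them share an atom, not by what else the molecule bears; the largest member has 9 non-hydrogen atoms.

What is the reactant? It is an open chain of four carbons, with C9 at one end. The neighbour of C9 is a ketone carbon, doubly bonded to its oxygen. Beyond that ketone carbon run two methylene groups, and the second of them carries a hydroxyl group. What sits at the reacting atoms? C9 has four neighbours: O5, H9, a further hydrogen that carries no label, and the ketone carbon. O5 has two neighbours, C9 and H5, and you can read it as a hydroxyl oxygen. H9 and H5 therefore stand on adjacent atoms of the chain.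

Which bonds change? C9-H9 breaks and O5-H5 breaks. H9-H5 forms, joining the two hydrogens to each other. C9-O5 rises to a double bond. What is new in the products? You now have a hydrogen molecule, made of H5 and H9, and an aldehyde group at C9, which bears the unnamed hydrogen, the ketone carbon and O5. That aldehyde group stands directly beside the ketone carbon.

In this class one molecule passes through the saddle point; level, geometries and harmonic frequencies: B3LYP-D3(BJ)/def2-SVP; an ideal gas, 298.15 K, 1 atm; barriers count from the minimum at the reactant end of the path. To reach a free energy of activation the electronic barrier is corrected for zero-point energy, for thermal enthalpy and, through minus the temperature times its change, for entropy. In free energy the barrier of this step reads 94.0 kcal/mol, in electronic energy 99.8 kcal/mol: they differ by the correction, -5.8 kcal/mol. 102 steps counted for the class: a median correction of -5.9 kcal/mol, four in five between -6.9 kcal/mol and -5.4 kcal/mol; this step's correction lies inside that range. To estimate a further step of this class, take 5.9 kcal/mol off its electronic barrier and expect to be within 1.0 kcal/mol, as for at least four in five counted steps. For this step the median correction gives 93.9 kcal/mol, the computed barrier 94.0 kcal/mol: a gap of 0.1 kcal/mol, inside the margin.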